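I start with what is drawn. The reactant is `C[C@:1]1([CH2:7][C:6]#[N:2])N[CH2:9]1`. It holds a three-membered ring of C1, C9 and a nitrogen. C1 carries a methyl group and the methylene C7. C7 carries the cyano group, with C6 bonded to N2. C9 is the ring methylene, and H9 is one of its hydrogens.

Now the products: `C[C:1]1=[CH:9]N1` and `[NH:2]=[C:6]=[CH2:7]`. I go through the bonds one at a time. N2-H9 forms. C9-H9 breaks. C1-C7 breaks, so the molecule falls into two fragments. C1-C9 rises to a double bond inside the small ring. C7-C6 rises to a double bond. C6-N2 drops to a double bond. I count the reacting atoms: H9, C9, C1, C7, C6, N2. That makes a ring of six atoms at the transition state.

What would one expect from the structures alone? The forecaster pictured a cyclic hydrogen shift with carbon-carbon scission and expected a single transition state with no intermediate. The forecaster judged the nitrile nitrogen a poor acceptor for H9, and it thought that giving up the triple bond would cost energy. In the forecaster's view the ring product would be an unfavourable arrangement, so the step should run strongly uphill. The forecaster reasoned that such a step would have its transition state shifted toward the products. On the sequence, the forecaster expected C1-C7 to change before N2-H9. It reasoned that carbanion-like character at C7 would be stabilised by the cyano group, and it thought that N2 would become a good acceptor only once that charge had built up. For the height, the forecaster reasoned from a typical cost for this kind of fragmentation and expected a penalty for the ring product on top.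

Now I walk the path. Conventions come before anything else: the level is B3LYP-D3(BJ)/def2-SVP in the gas phase and the energies are given in electronic energy, unless something else is named; a barrier is counted from the minimum at the reactant end of the path. Also, the bond orders are of Wiberg's kind, in the IAO basis.

I look near the start of the stretch. Where do H9 and C7 stand there? 2% into the stretch of the path in which the bonds change, the electronic energy at B3LYP-D3(BJ)/def2-SVP in the gas phase stands at 20.9 kcal/mol above the minimum at the reactant end of the path; N2-H9 is 2.14 Å long (bond order 0.02), C9-H9 is 1.09 Å long (0.92), C1-C7 is 1.81 Å long (0.85).

Next I want the top. What matters to me there is where H9 sits between C9 and N2, and how far C7 stands from C1. The calculation has it that the transition state comes at 88% of the stretch of the path in which the bonds change. At that place, 88% into the stretch of the path in which the bonds change, the electronic energy at B3LYP-D3(BJ)/def2-SVP in the gas phase stands at 91.4 kcal/mol above the minimum at the reactant end of the path; N2-H9 is 1.14 Å long (bond order 0.63), C9-H9 is 1.62 Å long (0.24), C1-C7 is 2.73 Å long (0.16).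

On the position of the top: the blind forecast that the transition state would be late holds: judged by how far the bond changes have come, the transition state is late.

Does the path show any break in its course? On its shape: the forecast that the path would run in one stage holds: the path runs in one stage.

Then the sequence of the bonds. I place the marks the calculation gives. C1-C7 reaches half of its change at 62% of the stretch of the path in which the bonds change. N2-H9 reaches half of its change at 80% of that stretch. On the sequence: the blind forecast that C1-C7 would change before N2-H9 along the path has the numbers leaning in its favour: they put C1-C7 ahead, though not by enough on every measure for a firm call.

Now the height. For the climb the calculation gives a barrier of 91.4 kcal/mol in electronic energy above the minimum at the reactant end of the path at B3LYP-D3(BJ)/def2-SVP in the gas phase. Beside it, on the same geometries, the calculation gives a barrier of 98.0 kcal/mol in electronic energy above the minimum at the reactant end of the path at ωB97M-V/def2-TZVP//B3LYP-D3(BJ)/def2-SVP in the gas phase. On the height: the blind forecast of 62.0 kcal/mol for the barrier in electronic energy above the minimum at the reactant end of the path at B3LYP-D3(BJ)/def2-SVP in the gas phase came out 29.4 kcal/mol too low.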